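Notes on a pair, the 3-chlorophenyl member `C[C:4](=O)[O:8]/[CH:7]=[CH:3]\[CH:5]=[N:9]\c1cccc(Cl)c1>>C[C:4](=O)[N:9](c1cccc(Cl)c1)/[CH:5]=[CH:3]\[CH:7]=[O:8]` and the cyclobutyl member `C[C:4](=O)[O:8]/[CH:7]=[CH:3]\[CH:5]=[N:9]\C1CCC1>>C[C:4](=O)[N:9](C1CCC1)/[CH:5]=[CH:3]\[CH:7]=[O:8]`.

The pair shown is made of two reactions of a single class: from left to right as drawn, a 1,5-shift of an acyl group from oxygen to nitrogen each time.

Same in both: the acetyl group, with its carbonyl carbon labelled C4, and the chain O8, C7, C3, C5, N9 that carries it. Left-hand side of each reaction: C4 is bonded to O8, O8 to C7, C7 doubly to C3, C3 singly to C5, and C5 doubly to N9. That makes an enol ester at one end of the chain and an imine at the other. Right-hand side of each: an amide at N9, with C4 bonded to N9, and an aldehyde at the other end, with C7 doubly bonded to O8.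

Bond changes, left to right, for both members: N9-C4 forms and O8-C4 breaks. N9-C5 drops to a single bond, and so does C3-C7. C5-C3 rises to a double bond, and so does C7-O8.

The one group that is changed is the group on N9. In the 3-chlorophenyl member it is a benzene ring bonded through one ring carbon, with chlorine at the meta position to that carbon. In the cyclobutyl member it is a four-membered carbon ring bonded through one of its carbons. On the left-hand side the group stands on the imine nitrogen N9, an atom whose bonds change. On the right-hand side it stands on that same atom, now the amide nitrogen, bonded to C4 and C5.

A difference of 1.0 kcal/mol or less is too close to call; above that, the lower reaction energy is the more negative or less positive one; only the level changes; the reaction energies stay electronic and in the gas phase; the structures of reactants and products were optimised once, at B3LYP-D3(BJ)/def2-SVP, and both levels use them; right-hand side less left-hand side, taken between the reactant and the product, each at its lowest located minimum: that is either member's reaction energy.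

For the reaction energy at B3LYP/def2-SVP the calculation returns 3.7 kcal/mol for the 3-chlorophenyl member and 1.2 kcal/mol for the cyclobutyl member; the two differ by 2.5 kcal/mol, with the cyclobutyl member the lower.

At B3LYP-D3(BJ)/def2-SVP, -1.5 kcal/mol is computed as the reaction energy of the 3-chlorophenyl member, -4.3 kcal/mol as that of the cyclobutyl member: a difference of 2.8 kcal/mol, and the cyclobutyl member lies lower.

The difference, the cyclobutyl member's reaction energy less the 3-chlorophenyl member's, is itself a reaction energy: that of a formal exchange, the cyclobutyl member's reaction run forwards and the 3-chlorophenyl member's run backwards.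

The 3-chlorophenyl member's reaction energy shifts by -5.2 kcal/mol between B3LYP/def2-SVP and B3LYP-D3(BJ)/def2-SVP; the cyclobutyl member's shifts by -5.5 kcal/mol; the difference between the two changes by 0.3 kcal/mol, from -2.5 kcal/mol to -2.8 kcal/mol.

For this class the count runs over 170 pairs, which draw on 149 reactions: a pair's difference changes by a median of 0.6 kcal/mol, against 2.9 kcal/mol for a reaction energy alone, both as sizes; in eight pairs out of ten the change is 2.2 kcal/mol or less; 112 pairs can be ranked at B3LYP/def2-SVP, and at B3LYP-D3(BJ)/def2-SVP the ranking is unchanged in 101, reversed in none and lost, as too close, in 11; that count includes this pair.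

For a pair of the class that was not counted, the difference at B3LYP/def2-SVP is kept as the estimate at B3LYP-D3(BJ)/def2-SVP, with 2.2 kcal/mol either way covering eight cases out of ten; of the 112 ranked pairs the ranking survives in 101; the 0.6 kcal/mol of a difference compares with 2.9 kcal/mol for a reaction energy on its own: at least double; the 2.2 kcal/mol reflects how the differences scatter, not how accurate either level is.

Held against that rule, this pair's difference changes by 0.3 kcal/mol, within the rule's 2.2 kcal/mol; and the cyclobutyl member keeps the lower reaction energy from B3LYP/def2-SVP to B3LYP-D3(BJ)/def2-SVP.

How often such an estimate holds was counted on some computed cases of the class; for further cases it may hold less often.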